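`N/[N:8]=[C:2](N)/[C:1](N)=[CH:3]/N`

Student: If I swap the amino group on C1 for a methyl group, what does that do to the barrier of this ring closure?

Tutor: Look at the drawings before anything else. The amino member is `N/[N:8]=[C:2](N)/[C:1](N)=[CH:3]/N` and the methyl member is `C[C:1](/[C:2](N)=[N:8]/N)=[CH:3]\N`. In both, a chain of four atoms runs C3, C1, C2, N8. C3 bears an amino group and a hydrogen, C2 bears an amino group, and N8 bears an amino group as well. The new bond C3-N8 forms between the two ends of the chain, and the products `N[C:1]1=[C:2](N)[N:8](N)[CH:3]1N` and `C[C:1]1=[C:2](N)[N:8](N)[CH:3]1N` each hold a ring of four atoms. Beside that, C1-C3 drops to a single bond, C2-C1 rises to a double bond, and C2-N8 drops to a single bond. The group that varies stands on C1. C1 is an inner atom of the chain, bonded to C3 and C2, and it has no part in the new bond itself.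

What would one say from the structures alone? A forecaster who saw no number reasoned that the group on C1 does not touch the forming bond, and it expected the two barriers to lie close to one another. The forecaster argued that the lone pair of the amino group on C1 would spread into the C1-C3 double bond and would stabilise the open reactant. It thought that this support should be only partly recovered at the saddle point, where the amino groups on C1 and C2 would compete for one small double bond. The methyl group was expected to keep about the same conjugation in both pictures. The forecaster concluded that the methyl member should have the lower barrier, with a gap that it expected to be slight.

Before any energy, the convention: the level is B3LYP-D3/TZVP in the gas phase and the energies are given in electronic energy, unless something else is named; a barrier is counted from the reactant as the data set optimised it on its own. The energies are the RGD1 data set's own, at B3LYP-D3/TZVP; the set assigned each saddle point to its reaction with a trained classifier and reports no path followed from any of them at a DFT level; bond orders and charges are ours, at B3LYP-D3(BJ)/def2-SVP on the data set's geometries. On the direction of the effect, the blind forecast that the methyl member would have the lower barrier holds: the barrier in electronic energy at B3LYP-D3/TZVP in the gas phase (above the reactant as the data set optimised it on its own) for the amino member, 38.8 kcal/mol, is higher than that for the methyl member, 34.9 kcal/mol. Set side by side, the barrier in electronic energy at B3LYP-D3/TZVP in the gas phase (above the reactant as the data set optimised it on its own) of the amino member lies 3.9 kcal/mol above that of the methyl member. As to the size of that difference: the blind forecast of 2.0 kcal/mol for the gap by which the methyl member would lie below the other, both barriers taken in electronic energy at B3LYP-D3/TZVP in the gas phase (above the reactant as the data set optimised it on its own), came out 1.9 kcal/mol too small, which counts as a hit.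

Now to the two saddle points, where the reacting atoms form a ring of four atoms. A word on the quantities that follow: the bond orders are of Wiberg's kind, in the IAO basis and the charges are IAO charges, at B3LYP-D3(BJ)/def2-SVP on the data set's geometries. The bond to ask about is C3-N8, the one that closes the ring, and here the two members are about the same in the C3-N8 distance and the charge on N8, all at the transition state. For the position of the saddle point between the two sides, the transition state is central in both members. C3 is the neighbour of the varied carbon, and there the charge on C3 at the transition state of the methyl member, 0.08 e, is more positive than that at the transition state of the amino member, 0.05 e. What remains is the product side of each step: the reaction energy in electronic energy at B3LYP-D3/TZVP in the gas phase (between the molecules of the two sides, each as the data set optimised it on its own) for the methyl member, 28.7 kcal/mol, is lower than that for the amino member, 31.6 kcal/mol.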